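`CO[C:1](C)=[C:2]=O.C1CC1[CH:8]=[O:9]>>CO[C@:1]1(C)[C:2](=O)[O:9][C@@H:8]1C1CC1`

`CC(C)[C:1](C)=[C:2]=O.C1CC1[CH:8]=[O:9]>>CC(C)[C@@:1]1(C)[C:2](=O)[O:9][C@H:8]1C1CC1`

Read from left to right, both reactions drawn here are of one class: each is a [2+2] cycloaddition of a ketene with a carbonyl compound to a beta-lactone.

What stays the same in the methoxy member and the isopropyl member is the aldehyde partner and the reacting core of the ketene. The aldehyde carries a cyclopropyl ring on its carbonyl carbon C8, whose oxygen is O9, and C8 also has its one hydrogen. The ketene has the chain of C1, C2 and a terminal oxygen, and C1 bears a methyl group in both. Two bonds form in both reactions: C1-C8 and C2-O9. C1-C2 drops to a single bond, and C8-O9 drops to a single bond. No bond breaks as drawn, and the cyclopropyl ring stays intact. The one group that is changed sits on C1, an atom that takes on a new bond: the methoxy member has a methoxy group there, attached through its oxygen, and the isopropyl member has an isopropyl group there, attached through its central carbon. Each product is a beta-lactone with a four-membered ring. In it C1 is bonded to C2 and C8, and O9 is bonded to C2 and C8. C2 keeps its outer oxygen as a carbonyl group, and C1 holds the methyl group and the changed group.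

Either member's barrier starts from the separated molecules; no lower barrier is named where the two lie within 1.0 kcal/mol; one set of geometries, from B3LYP-D3(BJ)/def2-SVP, serves both levels; the kind of energy and the medium stay the same throughout: electronic energy, in the gas phase.

At B3LYP-D3(BJ)/def2-SVP the calculation gives 12.0 kcal/mol for the methoxy member and 22.0 kcal/mol for the isopropyl member; the gap is 10.0 kcal/mol, and the lower barrier is the methoxy member's.

At B3LYP-D3(BJ)/def2-TZVP the barrier is 15.3 kcal/mol for the methoxy member and 25.0 kcal/mol for the isopropyl member: the two lie 9.7 kcal/mol apart, and the methoxy member has the lower barrier.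

With the change of level the methoxy member's barrier moves by +3.3 kcal/mol and the isopropyl member's by +3.0 kcal/mol; the gap, the isopropyl member's barrier less the methoxy member's, goes from +10.0 kcal/mol to +9.7 kcal/mol: a move of 0.3 kcal/mol.

For the 461 pairs counted in this class, which 357 reactions make up, the sizes of the moves have these medians: 2.8 kcal/mol for a barrier, 0.4 kcal/mol for a gap; for eight of ten gaps the move is 0.8 kcal/mol or less; 338 of the pairs have a gap that is called at B3LYP-D3(BJ)/def2-SVP: at B3LYP-D3(BJ)/def2-TZVP the order is kept in 323 of these, turned round in none and too close to call in 15; this pair is one of those counted.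

Should a further pair of this class come up, the gap at B3LYP-D3(BJ)/def2-TZVP is estimated as the gap at B3LYP-D3(BJ)/def2-SVP, plus or minus 0.8 kcal/mol in eight cases of ten; a barrier by itself moves by 2.8 kcal/mol in the median, at least twice as far as a gap (0.4 kcal/mol); these numbers leave aside how near either level comes to the truth.

This pair's gap moves by 0.3 kcal/mol, within the allowance of 0.8 kcal/mol; the methoxy member has the lower barrier at B3LYP-D3(BJ)/def2-SVP and at B3LYP-D3(BJ)/def2-TZVP alike: the order holds.

How often such an estimate holds was counted on some computed cases of the class; for further cases it may hold less often.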